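`C[n:4]1[n:7][n:3][c:9](-c2ccc(-c3ccccc3F)o2)[n:8]1`

Tetrazole notes, for later. Read the drawing before anything else. The reactant has a five-membered ring of four nitrogens and one carbon. A methyl group sits on N4. C9 carries a furan ring, joined through a furan carbon next to the oxygen, and the furan's other carbon next to the oxygen carries a fluorophenyl group, with the fluorine on the ring carbon next to the point of attachment. Around the ring the atoms run N4, N7, N3, C9, N8 and back to N4, so N8 stands between the two substituted atoms. N7 and N3 carry no groups at all.

Here is the step: `C[n:4]1[n:7][n:3][c:9](-c2ccc(-c3ccccc3F)o2)[n:8]1>>C[N-:4][N+:8]#[C:9]c1ccc(-c2ccccc2F)o1.[N:7]#[N:3]`. As drawn, from left to right, this step is a loss of dinitrogen from a 2,5-disubstituted tetrazole to a nitrile imine.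

Two ring bonds break as drawn, C9-N3 and N4-N7. That frees N7 and N3 as a pair, drawn as the triple-bonded dinitrogen molecule. The three remaining ring atoms make an open chain, C9, N8, N4. On the right of the arrow, C9 and N8 are joined by a triple bond, N8 has a formal plus charge and N4 a formal minus charge, and the methyl group still sits on N4 and the furan on C9.

Two conventions for what comes next. Unless something else is named, an energy here is an electronic energy at B3LYP-D3(BJ)/def2-SVP in the gas phase, and a barrier is counted from the minimum at the reactant end of the path. By bond order is meant the Wiberg bond order in the IAO basis.

Where does the transition state lie? The transition state comes at 54% of the stretch of the path in which the bonds change. There the atoms to look at are C9, N3, N4 and N7: at 54% of the stretch of the path in which the bonds change the electronic energy at B3LYP-D3(BJ)/def2-SVP in the gas phase is 43.6 kcal/mol above the minimum at the reactant end of the path, with C9-N3 at 1.81 Å (bond order 0.53), N4-N7 at 2.11 Å (0.36).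

How high does the barrier stand? In the calculation the climb comes out as a barrier of 43.6 kcal/mol in electronic energy above the minimum at the reactant end of the path at B3LYP-D3(BJ)/def2-SVP in the gas phase. Beside it stands a barrier of 51.4 kcal/mol in electronic energy above the minimum at the reactant end of the path at ωB97M-V/def2-TZVP//B3LYP-D3(BJ)/def2-SVP in the gas phase.

How much of the bond-order change is done at the transition state? The two breaking bonds have made 67% of their change in bond order at the transition state, on average: by that measure (under 40% early, over 60% late) it is late; where it lies on the way, in per cent of the stretch, is another measure. Along the path the bonds change in one stage.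

Then C9 with N3 and N4 with N7 are the pairs to watch once more, at a point on the way out: at 98% of the stretch of the path in which the bonds change the electronic energy at B3LYP-D3(BJ)/def2-SVP in the gas phase is 30.3 kcal/mol above the minimum at the reactant end of the path, with C9-N3 at 2.40 Å (bond order 0.08), N4-N7 at 2.54 Å (0.08). At 98% of that stretch the path is not yet at its end: the energy there lies 8.7 kcal/mol above the minimum at the product end of the path. The step comes with a reaction energy of 21.6 kcal/mol in electronic energy between the minima at the two ends of the path at B3LYP-D3(BJ)/def2-SVP in the gas phase.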